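Let's put the step on the board: `FC(F)[CH2:8][OH:5].C[C:4](C1CCC1)=[O:2]>>FC(F)[CH:8]=[O:5].C[C@H:4](C1CCC1)[OH:2]`. On the left, C8 carries O5, H8, a second hydrogen and a difluoromethyl group, and H5 is bonded to O5. C4 carries a methyl group, a cyclobutyl group and a double bond to O2. On the right, the former H8 is bonded to C4 and the former H5 to O2. The step drawn here, read from left to right, is an uncatalysed transfer of two hydrogens from an alcohol to a carbonyl group. Reading the drawing, H8-C8 breaks and H8-C4 forms; O5-H5 breaks and H5-O2 forms. C8-O5 rises to a double bond, and C4-O2 drops to a single bond.

What stays open? How high does the saddle point of this step stand above the two separated molecules, and how far does that number differ from one level to another? And what does the reaction energy come to at each level? The saddle point and the minima on both sides were optimised at B3LYP-D3(BJ)/def2-SVP; each further level is a single point on those structures. Here the level is B3LYP-D3(BJ)/def2-SVP in the gas phase, energies are told in electronic energy and a barrier is measured from the separated molecules, save where something else is named.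

We start with the level that found the structures. The calculation has a barrier that comes to 22.6 kcal/mol above the separated molecules, in electronic energy at B3LYP-D3(BJ)/def2-SVP in the gas phase, alongside a reaction energy that comes to 12.6 kcal/mol between the separate, relaxed molecules of the two sides, in electronic energy at B3LYP-D3(BJ)/def2-SVP in the gas phase.

Now the basis set changes, and B3LYP-D3(BJ)/6-31G(d) goes on the board. Here we write a barrier that comes to 25.8 kcal/mol above the separated molecules, in electronic energy at B3LYP-D3(BJ)/6-31G(d)//B3LYP-D3(BJ)/def2-SVP in the gas phase, alongside a reaction energy that comes to 13.0 kcal/mol between the separate, relaxed molecules of the two sides, in electronic energy at B3LYP-D3(BJ)/6-31G(d)//B3LYP-D3(BJ)/def2-SVP in the gas phase. Set against B3LYP-D3(BJ)/def2-SVP, B3LYP-D3(BJ)/6-31G(d)//B3LYP-D3(BJ)/def2-SVP raises the barrier, counted from the separated molecules, by 3.2 kcal/mol; both barriers are in electronic energy in the gas phase.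

What do we write for B3LYP/6-31G(d)? Its entries are a barrier that comes to 32.1 kcal/mol above the separated molecules, in electronic energy at B3LYP/6-31G(d)//B3LYP-D3(BJ)/def2-SVP in the gas phase and a reaction energy that comes to 13.6 kcal/mol between the separate, relaxed molecules of the two sides, in electronic energy at B3LYP/6-31G(d)//B3LYP-D3(BJ)/def2-SVP in the gas phase. Set against B3LYP-D3(BJ)/def2-SVP, B3LYP/6-31G(d)//B3LYP-D3(BJ)/def2-SVP raises the barrier, counted from the separated molecules, by 9.5 kcal/mol; both barriers are in electronic energy in the gas phase.

Now to ωB97X-D/def2-SVP. On the board go a barrier that comes to 26.2 kcal/mol above the separated molecules, in electronic energy at ωB97X-D/def2-SVP//B3LYP-D3(BJ)/def2-SVP in the gas phase and a reaction energy that comes to 12.5 kcal/mol between the separate, relaxed molecules of the two sides, in electronic energy at ωB97X-D/def2-SVP//B3LYP-D3(BJ)/def2-SVP in the gas phase. Set against B3LYP-D3(BJ)/def2-SVP, ωB97X-D/def2-SVP//B3LYP-D3(BJ)/def2-SVP raises the barrier, counted from the separated molecules, by 3.6 kcal/mol; both barriers are in electronic energy in the gas phase.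

Two levels remain. What comes from M06-2X/def2-TZVP? We note a barrier that comes to 31.7 kcal/mol above the separated molecules, in electronic energy at M06-2X/def2-TZVP//B3LYP-D3(BJ)/def2-SVP in the gas phase, alongside a reaction energy that comes to 13.0 kcal/mol between the separate, relaxed molecules of the two sides, in electronic energy at M06-2X/def2-TZVP//B3LYP-D3(BJ)/def2-SVP in the gas phase. Set against B3LYP-D3(BJ)/def2-SVP, M06-2X/def2-TZVP//B3LYP-D3(BJ)/def2-SVP raises the barrier, counted from the separated molecules, by 9.1 kcal/mol; both barriers are in electronic energy in the gas phase.

And ωB97M-V/def2-TZVP? The board takes a barrier that comes to 32.7 kcal/mol above the separated molecules, in electronic energy at ωB97M-V/def2-TZVP//B3LYP-D3(BJ)/def2-SVP in the gas phase and a reaction energy that comes to 12.5 kcal/mol between the separate, relaxed molecules of the two sides, in electronic energy at ωB97M-V/def2-TZVP//B3LYP-D3(BJ)/def2-SVP in the gas phase. Set against B3LYP-D3(BJ)/def2-SVP, ωB97M-V/def2-TZVP//B3LYP-D3(BJ)/def2-SVP raises the barrier, counted from the separated molecules, by 10.1 kcal/mol; both barriers are in electronic energy in the gas phase.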